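I start from the drawn reaction of the chloro member: `Cl[C:9]#[N+:8][O-:3].C[C:1](C1CC1)=[S:5]>>C[C@:1]1(C2CC2)[O:3][N:8]=[C:9](Cl)[S:5]1`. Two bonds have to form, C9-S5 and O3-C1. No bond breaks as drawn. S5-C1 is drawn double on the left and drops to a single bond. C9-N8 is drawn triple on the left and double on the right.

I walk round the product. C1 is bonded to O3, O3 to N8, N8 to C9, C9 to S5, and S5 back to C1. So the product holds a ring of five atoms. C1 keeps its methyl group and its cyclopropyl ring. The reacting atoms at the transition state form a ring of five atoms.

One partner is common to all four members: `C[C:1](=[S:5])C1CC1`. The other partner varies: the chloro member has `[O-:3][N+:8]#[C:9]Cl`, the cyano member `N#C[C:9]#[N+:8][O-:3]`, the bromo member `[O-:3][N+:8]#[C:9]Br`, and the isopropyl member `CC(C)[C:9]#[N+:8][O-:3]`. The change sits on C9, the carbon that takes S5. So the group is bonded straight to an atom of the new ring. In the product it stands on the ring carbon between N8 and S5.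

I sort the members by the atom bonded to C9. The chloro and bromo members put a halogen atom there. The cyano and isopropyl members put a carbon there. The cyano carbon has a triple bond to nitrogen, and the isopropyl carbon has two methyl groups and a hydrogen. All four share the same two new bonds and the same ring size.

How high is each barrier, and which other quantity changes with it from member to member?

What follows is electronic energy at ωB97M-V/def2-TZVP on geometries from B3LYP-D3(BJ)/def2-SVP in the gas phase, with each barrier counted from the separated molecules, wherever nothing else is named. I set the chloro and cyano members side by side. In the calculation, the barrier in electronic energy above the separated molecules at ωB97M-V/def2-TZVP//B3LYP-D3(BJ)/def2-SVP in the gas phase for the cyano member, 6.8 kcal/mol, is higher than that for the chloro member, 2.7 kcal/mol. Then I do the same with the bromo and isopropyl members. Here, the barrier in electronic energy above the separated molecules at ωB97M-V/def2-TZVP//B3LYP-D3(BJ)/def2-SVP in the gas phase for the bromo member, 3.9 kcal/mol, and that for the isopropyl member, 3.6 kcal/mol, are about the same. The series covers a range of 4.1 kcal/mol between the lowest and the highest value of the barrier in electronic energy above the separated molecules at ωB97M-V/def2-TZVP//B3LYP-D3(BJ)/def2-SVP in the gas phase in the series.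

Now I look inside the transition state. Charges are IAO charges and bond orders are Wiberg bond orders in the IAO basis, at B3LYP-D3(BJ)/def2-SVP. Where on the path does it stand? The transition state is early in all four members. How far has C9-S5 come? C9-S5 has made 22% of its change in bond order at the transition state of the chloro member, and C9-S5 has made 28% of its change in bond order at the transition state of the cyano member. C9-S5 has made 23% of its change in bond order at the transition state of the bromo member, and C9-S5 has made 27% of its change in bond order at the transition state of the isopropyl member. And O3-C1? In rising order of the share of its change in bond order that O3-C1 has made at the transition state: the chloro member, 17%, and the bromo member, 18%, and the cyano member, 18%, about the same; the isopropyl member, 24%. One member gets its own look. At the transition state of the isopropyl member, C9-S5 and O3-C1 are about equally far along.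

I go to the charges now, beginning at C9, where the group sits. In rising order of the charge on C9 at the transition state: the bromo member, -0.12 e; the chloro member, -0.06 e; the cyano member, -0.01 e; the isopropyl member, 0.05 e. Does the charge on C9 at the transition state go along with the barrier? Among the four members, in two of the four pairs that differ in both, the lower barrier in electronic energy above the separated molecules at ωB97M-V/def2-TZVP//B3LYP-D3(BJ)/def2-SVP in the gas phase goes with the more negative charge on C9 at the transition state, in the other two with the more positive: the two do not go one way together. I turn to O3, which takes the bond to C1. In rising order of the charge on O3 at the transition state: the isopropyl member, -0.34 e, and the chloro member, -0.33 e, and the bromo member, -0.32 e, about the same; the cyano member, -0.28 e. Then S5, the atom that takes the bond to C9. In rising order of the charge on S5 at the transition state: the isopropyl member, -0.14 e; the bromo member, -0.11 e, and the chloro member, -0.11 e, about the same; the cyano member, -0.07 e.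

Now I leave the transition state and compare the two ends of the reaction. In rising order of the reaction energy in electronic energy between the separate, relaxed molecules of the two sides at ωB97M-V/def2-TZVP//B3LYP-D3(BJ)/def2-SVP in the gas phase: the chloro member, -53.6 kcal/mol; the bromo member, -50.9 kcal/mol; the cyano member, -45.3 kcal/mol, and the isopropyl member, -45.1 kcal/mol, about the same. Does the reaction energy go along with the barrier here? Among the four members, in every pair that differs in both, the lower barrier in electronic energy above the separated molecules at ωB97M-V/def2-TZVP//B3LYP-D3(BJ)/def2-SVP in the gas phase goes with the lower reaction energy between the separate, relaxed molecules of the two sides; in one further pair the barrier differs though the reaction energy does not.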